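Which bonds have to be made and which broken, named by their atom labels, can be read from the reaction as drawn: `N#C[C:9]#[N+:7][N-:4]c1ccccc1.[CH2:5]=[O:2]>>N#C[C:9]1=[N:7][N:4](c2ccccc2)[CH2:5][O:2]1`. The step drawn here, read from left to right, is a 1,3-dipolar cycloaddition of a nitrile imine to a carbonyl group. Two bonds are new on the product side, C9-O2 and N4-C5, and neither has a counterpart on the left. No link between two atoms is gone outright. O2-C5 is a double bond in the carbonyl group on the left and drops to a single bond on the right, while C9-N7 is drawn triple on the left and double on the right. The left side holds two molecules. The nitrile imine is an open chain: C9 carries a cyano group and is bonded to N7, which bears a formal positive charge; N7 is joined to N4, which bears a formal negative charge and a phenyl group. Its partner is formaldehyde, in which C5 carries two hydrogens and O2 has no neighbour beyond C5. The right side is one neutral molecule, built on a five-membered ring of C9, N7, N4, C5 and O2. In that ring N4 is an uncharged nitrogen with three single bonds, and C5 is a methylene group between N4 and O2. By reaction energy is meant the difference between the separate, relaxed molecules of the two sides; both levels are run on one set of geometries, from B3LYP-D3(BJ)/def2-SVP; all energies are electronic energies in the gas phase. At B3LYP/def2-SVP this step's reaction energy is -47.0 kcal/mol; at B3LYP-D3(BJ)/def2-SVP it is -51.6 kcal/mol; the shift is -4.6 kcal/mol. Within the class, over 80 counted steps, the same change of level shifts the reaction energy by -6.5 kcal/mol in the median, by -8.6 kcal/mol to -4.4 kcal/mol in eight of ten; this step is not among those counted; it lies inside that span. As to a further step of the class, its reaction energy at B3LYP/def2-SVP less 6.5 kcal/mol stands for the one at B3LYP-D3(BJ)/def2-SVP, usually to within 2.1 kcal/mol, as far as that span reaches from the median; what the margin covers is the shift's spread among the counted steps, not the error of either level. For this step the rule yields -47.0 kcal/mol less 6.5 kcal/mol, that is -53.5 kcal/mol; the value computed at B3LYP-D3(BJ)/def2-SVP is -51.6 kcal/mol; the difference, 1.9 kcal/mol, is inside the margin; if the 6.5 kcal/mol is left out, the gap comes to 4.6 kcal/mol.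

How often such an estimate holds was counted on some computed cases of the class; for further cases it may hold less often.

On the same geometries the more reliable ωB97M-V/def2-TZVP gives this step a reaction energy of -60.5 kcal/mol.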